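In `[CH:2]#[N+:9][S-:8].c1coc([CH:7]=[O:1])n1>>c1coc([C@H:7]2[CH:2]=[N:9][S:8][O:1]2)n1`, the carbonyl carbon C7 carries one hydrogen and an oxazole ring, attached through the ring carbon that stands between the ring oxygen and the ring nitrogen, and the carbonyl oxygen O1 carries nothing further. In the other molecule, the terminal carbon C2 bears one hydrogen and is triply bonded to N9, which has a formal positive charge; N9 is joined to S8, which has a formal negative charge. The step drawn here, read from left to right, is a 1,3-dipolar cycloaddition of a nitrile sulfide to a carbonyl group. This way round is computed here as a rival to the other one; whether partners of these two kinds take it in an experiment is not said here. Partner A is `[CH:2]#[N+:9][S-:8]`, which bears C2, S8 and N9, and partner B is `[O:1]=[CH:7]c1ncco1`, which bears O1 and C7. Comparing the two sides of the arrow, two bonds form, C2-C7 and S8-O1, so a ring closes through C7, C2, N9, S8 and O1. C7-O1 drops to a single bond, C2-N9 is drawn as a double bond in the product, and C7 ends up bearing four different groups. The drawing leaves several questions open. How long are the two new contacts at the saddle point, how far has each bond come there, which partner gives electrons to the other, and what does it cost to bend each partner into shape?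

Does an intermediate interrupt the path? The path runs in one stage, through a transition state with a single imaginary frequency of 453i cm-1. In that mode, C2-C7 makes up 89% of the stretching of the two forming bonds in the imaginary mode, and S8-O1 makes up 11% of the stretching of the two forming bonds in the imaginary mode. The optimised structure has 1.95 Å for C2-C7 and 2.45 Å for S8-O1 at the transition state. The closed ring has C2-C7 at 1.53 Å at the product end of the path and S8-O1 at 1.73 Å. How far has the bonding itself come? The charges are IAO charges and the bond orders are of Wiberg's kind, in the IAO basis, at B3LYP-D3(BJ)/def2-SVP. C2-C7 has covered 46% of the way to its product bond order at the transition state, and S8-O1 has covered 33% of the way to its product bond order. The two forming bonds have made 40% of their change in bond order on average, and the saddle point is early. For the two drawn multiple bonds, the saddle point shows C2-N9 with a bond order of 2.08 at the transition state and C7-O1 with a bond order of 1.50.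

Which partner gives electrons? Partner A has given up 0.23 e of charge at the transition state, and partner B has taken up 0.23 e of charge at the transition state. The frontier orbitals of the two molecules offer two pairings. The gap from the HOMO of partner B to the LUMO of partner A at B3LYP-D3(BJ)/def2-SVP, 6.9 eV, is larger than the gap from the HOMO of partner A to the LUMO of partner B at B3LYP-D3(BJ)/def2-SVP, 3.9 eV.

The questions of energy remain. The level is B3LYP-D3(BJ)/def2-TZVP//B3LYP-D3(BJ)/def2-SVP in the gas phase and the energies are given in electronic energy, unless something else is named; a barrier is counted from the complex of the two partners. Bending each partner into its shape at the saddle point has a price: the electronic distortion energy of partner B at B3LYP-D3(BJ)/def2-SVP in the gas phase, 9.6 kcal/mol, is smaller than that of partner A, 20.4 kcal/mol. Contact between the bent partners brings an electronic interaction energy of -18.7 kcal/mol between the two distorted partners at the transition state at B3LYP-D3(BJ)/def2-SVP in the gas phase. How high is the barrier? The calculation arrives at a barrier in electronic energy above the complex of the two partners at B3LYP-D3(BJ)/def2-TZVP//B3LYP-D3(BJ)/def2-SVP in the gas phase that comes to 17.5 kcal/mol. And where does the step end? The path closes with a -13.0 kcal/mol reaction energy in electronic energy between the minima at the two ends of the path at B3LYP-D3(BJ)/def2-TZVP//B3LYP-D3(BJ)/def2-SVP in the gas phase. B3LYP-D3(BJ)/def2-TZVP puts this step's reaction energy too high: on the same geometries ωB97M-V/def2-TZVP gives -22.7 kcal/mol.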